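Notes to self on this cycloaddition. Start from the drawings. The diene `Br/[CH:8]=[CH:2]/[CH:7]=[CH2:9]` carries bromine on its terminal carbon C8, while the other terminus C9 is an unsubstituted methylene end. The alkene partner `N#C/[CH:5]=[CH:3]/Cl` has the cyano group on C5 and chlorine on C3. In the product `N#C[C@@H:5]1[C@@H:8](Br)[CH:2]=[CH:7][CH2:9][C@H:3]1Cl` a ring of six carbons is drawn. C9-C3 forms and C8-C5 forms. C7-C2 rises to a double bond. C9-C7, C2-C8 and C3-C5 each drop to a single bond. The carbon with bromine ends up next to the carbon with the cyano group, and the chlorine carbon is joined to the former methylene end. At the transition state the reacting atoms form a ring of six atoms, and its shape is exo.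

What would one say with no computer at hand? The forecaster reasoned that the cyano group should help the alkene as an electron acceptor. It thought that chlorine would add only weakly to this. The forecaster expected bromine on the diene terminus to cost something, and it reasoned that this would offset part of the help. For the reaction energy, the forecaster argued that turning two pi bonds into two sigma bonds should release a lot of energy. It reasoned that lost conjugation of the cyano group and of bromine with their alkenes would take some of this back.

Convention for everything below: barriers are counted from the separated molecules; unless something else is named they are given in electronic energy, in the gas phase, at ωB97M-V/def2-TZVP//B3LYP-D3(BJ)/def2-SVP. For the saddle point the calculation finds a 20.1 kcal/mol barrier in electronic energy above the separated molecules at ωB97M-V/def2-TZVP//B3LYP-D3(BJ)/def2-SVP in the gas phase. On the height of the climb, the blind forecast of 21.0 kcal/mol for the barrier in electronic energy above the separated molecules at ωB97M-V/def2-TZVP//B3LYP-D3(BJ)/def2-SVP in the gas phase came out 0.9 kcal/mol too high, which counts as a hit. The product side comes out with a reaction energy of -47.5 kcal/mol in electronic energy between the separate, relaxed molecules of the two sides at ωB97M-V/def2-TZVP//B3LYP-D3(BJ)/def2-SVP in the gas phase. The blind forecast of -35.0 kcal/mol for the reaction energy in electronic energy between the separate, relaxed molecules of the two sides at ωB97M-V/def2-TZVP//B3LYP-D3(BJ)/def2-SVP in the gas phase came out 12.5 kcal/mol too high.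

Now the same saddle point quoted otherwise: keeping the structures of the saddle point and of the minima on both sides as B3LYP-D3(BJ)/def2-SVP gave them, the barrier in electronic energy above the separated molecules in the gas phase is 13.7 kcal/mol at B3LYP-D3(BJ)/def2-SVP, 16.4 kcal/mol at M06-2X/6-31G(d), 19.4 kcal/mol at M06-2X/def2-TZVP, 18.5 kcal/mol at ωB97X-D/def2-SVP and 20.1 kcal/mol at ωB97M-V/def2-TZVP. Shifts against the geometry's own level, one by one. First, in electronic energy in the gas phase, the change from B3LYP-D3(BJ)/def2-SVP to M06-2X/6-31G(d)//B3LYP-D3(BJ)/def2-SVP raises the barrier, counted from the separated molecules, by 2.7 kcal/mol. With the other basis for that functional, in electronic energy in the gas phase, the change from B3LYP-D3(BJ)/def2-SVP to M06-2X/def2-TZVP//B3LYP-D3(BJ)/def2-SVP raises the barrier, counted from the separated molecules, by 5.7 kcal/mol. Finally, in electronic energy in the gas phase, the change from B3LYP-D3(BJ)/def2-SVP to ωB97X-D/def2-SVP//B3LYP-D3(BJ)/def2-SVP raises the barrier, counted from the separated molecules, by 4.8 kcal/mol.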